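Start with the drawing, the way one reads any scheme: `C[C@H:1]1[S:2][CH:6]=[C:7]1Oc1ccccc1>>C/[CH:1]=[C:7](\Oc1ccccc1)[CH:6]=[S:2]`. On the left stands a four-membered ring made of C1, S2, C6 and C7. C1 carries a methyl group and one hydrogen, and it is bonded to both S2 and C7. C7 carries the phenoxy group. C6 carries one hydrogen and is joined to S2 on one side and to C7 on the other, with the ring double bond being C6-C7. So the methyl group sits on the carbon bound to sulfur, and the phenoxy group sits on the neighbouring alkene carbon.

As drawn, from left to right, this step is a four-electron ring opening of a 2H-thiete.

On the right the ring is gone. S2-C1 breaks. S2-C6 rises to a double bond, C7-C1 rises to a double bond, and C6-C7 drops to a single bond. The phenoxy group stays on C7 and the methyl group stays on C1.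

A chemist looking at this small sulfur ring has three questions. How high is the barrier to opening it? Where does the open chain lie in energy against the ring? And how much do those two numbers change with the level of theory?

The saddle point and the minima on both sides were optimised at B3LYP-D3(BJ)/def2-SVP, and each of the other levels comes in as a single point on those structures. The setting, unless another is named: electronic energy, B3LYP-D3(BJ)/def2-SVP, the gas phase, with a barrier measured from the reactant at its lowest located minimum.

For the opening of the ring, the calculation gives a barrier of 21.3 kcal/mol at B3LYP-D3(BJ)/def2-SVP in the gas phase, in electronic energy, above the reactant at its lowest located minimum. A change of basis set alone brings a barrier of 21.0 kcal/mol at B3LYP-D3(BJ)/6-31G(d)//B3LYP-D3(BJ)/def2-SVP in the gas phase, in electronic energy, above the reactant at its lowest located minimum. The next single point, on a second functional, comes to a barrier of 25.2 kcal/mol at PBE0-D3(BJ)/def2-SVP//B3LYP-D3(BJ)/def2-SVP in the gas phase, in electronic energy, above the reactant at its lowest located minimum. That second functional with another basis set gives a barrier of 26.0 kcal/mol at PBE0-D3(BJ)/def2-TZVP//B3LYP-D3(BJ)/def2-SVP in the gas phase, in electronic energy, above the reactant at its lowest located minimum. The last single point, on a third functional, stands at a barrier of 26.9 kcal/mol at ωB97X-D/def2-SVP//B3LYP-D3(BJ)/def2-SVP in the gas phase, in electronic energy, above the reactant at its lowest located minimum.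

Now the open chain against the ring, in the same order. The starting entry is a reaction energy of -9.9 kcal/mol at B3LYP-D3(BJ)/def2-SVP in the gas phase, in electronic energy, between the reactant and the product, each at its lowest located minimum. With the change of basis set comes a reaction energy of -9.7 kcal/mol at B3LYP-D3(BJ)/6-31G(d)//B3LYP-D3(BJ)/def2-SVP in the gas phase, in electronic energy, between the reactant and the product, each at its lowest located minimum. The second functional has a reaction energy of -4.9 kcal/mol at PBE0-D3(BJ)/def2-SVP//B3LYP-D3(BJ)/def2-SVP in the gas phase, in electronic energy, between the reactant and the product, each at its lowest located minimum. With its other basis set the entry is a reaction energy of -3.2 kcal/mol at PBE0-D3(BJ)/def2-TZVP//B3LYP-D3(BJ)/def2-SVP in the gas phase, in electronic energy, between the reactant and the product, each at its lowest located minimum. The third functional has a reaction energy of -4.9 kcal/mol at ωB97X-D/def2-SVP//B3LYP-D3(BJ)/def2-SVP in the gas phase, in electronic energy, between the reactant and the product, each at its lowest located minimum.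

Back to the barrier, this time setting each single point against the level that supplied the structures. Take the change of basis set: with B3LYP-D3(BJ)/def2-SVP as the reference, B3LYP-D3(BJ)/6-31G(d)//B3LYP-D3(BJ)/def2-SVP moves the barrier, counted from the reactant at its lowest located minimum, by no more than 0.3 kcal/mol, in electronic energy in the gas phase: the two values count as about the same. For the second functional, with B3LYP-D3(BJ)/def2-SVP as the reference, PBE0-D3(BJ)/def2-SVP//B3LYP-D3(BJ)/def2-SVP gives a barrier, counted from the reactant at its lowest located minimum, that is 3.9 kcal/mol higher, in electronic energy in the gas phase. With its other basis set, with B3LYP-D3(BJ)/def2-SVP as the reference, PBE0-D3(BJ)/def2-TZVP//B3LYP-D3(BJ)/def2-SVP gives a barrier, counted from the reactant at its lowest located minimum, that is 4.7 kcal/mol higher, in electronic energy in the gas phase. And for the third functional, with B3LYP-D3(BJ)/def2-SVP as the reference, ωB97X-D/def2-SVP//B3LYP-D3(BJ)/def2-SVP gives a barrier, counted from the reactant at its lowest located minimum, that is 5.6 kcal/mol higher, in electronic energy in the gas phase.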